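`Cl[C:3]#[N+:7][N-:9]c1ccccc1.C[C:2]#[C:4]c1ccco1`

Let us start with what stands on the board. C3 carries a chlorine and a triple bond to N7, which bears the formal positive charge. N9 bears the formal negative charge and a phenyl ring. On the partner, C2 carries a methyl group and C4 a furan ring. Here is the step: `Cl[C:3]#[N+:7][N-:9]c1ccccc1.C[C:2]#[C:4]c1ccco1>>C[c:2]1[c:3](Cl)[n:7][n:9](-c2ccccc2)[c:4]1-c1ccco1`.

As drawn, from left to right, this step is a 1,3-dipolar cycloaddition of a nitrile imine to an alkyne.

Two new bonds form, C3-C2 and N9-C4, and a ring of five atoms closes. How hard should that be? The forecaster reasoned that the chlorine would make C3 more electrophilic. It expected only a moderate electronic match with this alkyne, which it thought electron-rich. The forecaster reasoned that an internal alkyne should react less readily than a terminal one. The forecaster thought that the methyl and furan groups would have to rotate out of the way. It reasoned that nitrile imines should remain very reactive all the same. On the energy of the whole step, the forecaster reasoned that two pi bonds should give way to two sigma bonds in a new ring, and it expected the step to release energy.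

Let us fix our convention: here the level is ωB97M-V/def2-TZVP//B3LYP-D3(BJ)/def2-SVP in the gas phase, energies are told in electronic energy and a barrier is measured from the separated molecules, save where something else is named. The calculation finds a barrier of 4.6 kcal/mol at ωB97M-V/def2-TZVP//B3LYP-D3(BJ)/def2-SVP in the gas phase, in electronic energy, above the separated molecules.

The blind forecast of 13.0 kcal/mol for the barrier in electronic energy above the separated molecules at ωB97M-V/def2-TZVP//B3LYP-D3(BJ)/def2-SVP in the gas phase proved 8.4 kcal/mol too high.

Now we walk along the kinds of energy. Zero-point energy is the vibrational energy that a molecule keeps even at absolute zero. With that term included, we arrive at a barrier of 5.1 kcal/mol at ωB97M-V/def2-TZVP//B3LYP-D3(BJ)/def2-SVP in the gas phase, in electronic energy with zero-point energy, above the separated molecules. Enthalpy is the next stop, and there we write down a barrier of 5.0 kcal/mol at ωB97M-V/def2-TZVP//B3LYP-D3(BJ)/def2-SVP in the gas phase, in enthalpy, above the separated molecules. Free energy comes after it, with a barrier of 18.1 kcal/mol at ωB97M-V/def2-TZVP//B3LYP-D3(BJ)/def2-SVP in the gas phase, in free energy (harmonic, 1 atm), above the separated molecules. We change the treatment of the low modes and note a barrier of 19.2 kcal/mol at ωB97M-V/def2-TZVP//B3LYP-D3(BJ)/def2-SVP in the gas phase, in free energy (low modes after Grimme, 1 atm), above the separated molecules. Switching the standard state, we have a barrier of 16.2 kcal/mol at ωB97M-V/def2-TZVP//B3LYP-D3(BJ)/def2-SVP in the gas phase, in free energy (harmonic, 1 M), above the separated molecules. The same switch with the low modes treated as before leaves us a barrier of 17.3 kcal/mol at ωB97M-V/def2-TZVP//B3LYP-D3(BJ)/def2-SVP in the gas phase, in free energy (low modes after Grimme, 1 M), above the separated molecules.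

So far every count has begun at one zero. Now we shift that zero, and the saddle point stands at a barrier of 10.9 kcal/mol at ωB97M-V/def2-TZVP//B3LYP-D3(BJ)/def2-SVP in the gas phase, in electronic energy, above the complex of the two partners. The free-energy counterpart is a barrier of 13.1 kcal/mol at ωB97M-V/def2-TZVP//B3LYP-D3(BJ)/def2-SVP in the gas phase, in free energy (harmonic, 1 atm), above the complex of the two partners.

Where does the step lead? The path delivers a -107.3 kcal/mol reaction energy at ωB97M-V/def2-TZVP//B3LYP-D3(BJ)/def2-SVP in the gas phase, in electronic energy, between the minima at the two ends of the path. We also note a -101.6 kcal/mol reaction energy at B3LYP-D3(BJ)/def2-SVP in the gas phase, in electronic energy, between the minima at the two ends of the path. The two sides give a -114.2 kcal/mol reaction energy at ωB97M-V/def2-TZVP//B3LYP-D3(BJ)/def2-SVP in the gas phase, in electronic energy, between the separate, relaxed molecules of the two sides.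

The blind forecast of -70.0 kcal/mol for the reaction energy in electronic energy between the separate, relaxed molecules of the two sides at ωB97M-V/def2-TZVP//B3LYP-D3(BJ)/def2-SVP in the gas phase proved 44.2 kcal/mol too high.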